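Notes to self on which number "the barrier" is. Start from the drawings. The diene `C[C:4]1=[CH:2]C[CH:7]=[CH:3]1` is a five-membered carbocycle with a methyl group on C4; C2 and C7 are the diene ends, each next to the ring methylene group. The partner `[CH2:5]=[C:9](Cl)C=O` has a bare methylene end, C5, while C9 bears both a chlorine atom and the aldehyde group. C2-C5 forms and C7-C9 forms. C4-C3 rises to a double bond, and C2-C4, C3-C7 and C5-C9 each drop to a single bond. The product is the bicycle `CC1=C[C@@H]2C[C@H]1C[C@]2(Cl)C=O`. At the saddle point the reacting atoms form a ring of six atoms, endo, with the aldehyde carbonyl group s-cis to the C5-C9 double bond.

The forecaster reasoned that the aldehyde group and the chlorine pull electron density out of the alkene, and that the methyl group should feed the diene. It reasoned that a cyclic diene is already locked in the reactive shape, so the climb should be cheap. The forecaster argued that trading two pi bonds for two sigma bonds should release plenty of energy.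

Convention before any energy: barriers are counted from the separated molecules; unless something else is named they are given in electronic energy, in the gas phase, at ωB97M-V/def2-TZVP//B3LYP-D3(BJ)/def2-SVP. For this saddle point the calculation gives a barrier in electronic energy above the separated molecules at ωB97M-V/def2-TZVP//B3LYP-D3(BJ)/def2-SVP in the gas phase that comes to 9.0 kcal/mol. On the height of the climb: the blind forecast of 15.0 kcal/mol for the barrier in electronic energy above the separated molecules at ωB97M-V/def2-TZVP//B3LYP-D3(BJ)/def2-SVP in the gas phase lies 6.0 kcal/mol over the calculated value. The other side of the path shows a reaction energy in electronic energy between the separate, relaxed molecules of the two sides at ωB97M-V/def2-TZVP//B3LYP-D3(BJ)/def2-SVP in the gas phase that comes to -33.0 kcal/mol. The blind forecast of -35.0 kcal/mol for the reaction energy in electronic energy between the separate, relaxed molecules of the two sides at ωB97M-V/def2-TZVP//B3LYP-D3(BJ)/def2-SVP in the gas phase lies 2.0 kcal/mol under the calculated value and counts as a hit.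

Now the kinds of energy, one after another. Zero-point energy comes next: going from electronic energy to electronic energy with zero-point energy at B3LYP-D3(BJ)/def2-SVP in the gas phase raises the barrier, counted from the separated molecules, by 1.9 kcal/mol. For the thermal correction, going from electronic energy to enthalpy at B3LYP-D3(BJ)/def2-SVP in the gas phase raises the barrier, counted from the separated molecules, by 1.3 kcal/mol. The free energy is a different matter, and I get a barrier in free energy (harmonic, 1 atm) above the separated molecules at ωB97M-V/def2-TZVP//B3LYP-D3(BJ)/def2-SVP in the gas phase that comes to 24.2 kcal/mol. Treating the low modes differently leaves a barrier in free energy (low modes after Grimme, 1 atm) above the separated molecules at ωB97M-V/def2-TZVP//B3LYP-D3(BJ)/def2-SVP in the gas phase that comes to 24.5 kcal/mol. The standard state of a free energy in a liquid medium is a concentration of one mole per litre, where the gas convention takes a pressure of one atmosphere. With that change of state the harmonic value is a barrier in free energy (harmonic, 1 M) above the separated molecules at ωB97M-V/def2-TZVP//B3LYP-D3(BJ)/def2-SVP in the gas phase that comes to 22.3 kcal/mol.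

Last, where the count starts. The two partners can form a complex on the way to the saddle point, and counting from it yields a barrier in electronic energy above the complex of the two partners at ωB97M-V/def2-TZVP//B3LYP-D3(BJ)/def2-SVP in the gas phase that comes to 15.0 kcal/mol. From that same zero I also note a barrier in free energy (harmonic, 1 atm) above the complex of the two partners at ωB97M-V/def2-TZVP//B3LYP-D3(BJ)/def2-SVP in the gas phase that comes to 18.1 kcal/mol. At the level of the geometry, counted from the complex of the two partners the barrier in electronic energy at B3LYP-D3(BJ)/def2-SVP in the gas phase is 8.8 kcal/mol higher than counted from the separated molecules. Keep basis-set superposition in mind: with a double-zeta basis, partners that sit close use each other's basis functions, so the complex and the saddle point both come out a few kcal/mol too low relative to the separated molecules.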